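`C/[CH:1]=[CH:9]/[CH:3]=[CH2:4].O=C(C1CC1)[CH:7]=[CH2:5]`

The ring in which the bonds change has six atoms: C1, C9, C3 and C4 of the diene `C/[CH:1]=[CH:9]/[CH:3]=[CH2:4]`, and C5 and C7 of the ketone `O=C(C1CC1)[CH:7]=[CH2:5]`. The whole reaction is drawn as `C/[CH:1]=[CH:9]/[CH:3]=[CH2:4].O=C(C1CC1)[CH:7]=[CH2:5]>>C[C@H:1]1[CH:9]=[CH:3][CH2:4][CH2:5][C@@H:7]1C(=O)C1CC1`. Around that ring C4-C5 forms and C1-C7 forms, so the open chain closes to a cyclohexene. C3-C9 rises to a double bond. C4-C3 drops to a single bond, C9-C1 drops to a single bond, and C5-C7 drops to a single bond. The carbonyl group hangs on C7 and carries the cyclopropyl ring, and neither takes part in the bond changes as drawn.

The second member of the pair is the same reaction with one group swapped. Its diene is `CO/[CH:1]=[CH:9]/[CH:3]=[CH2:4]`, and the ketone stays as it was. The methyl group on C1 gives way to a methoxy group, joined to C1 through its oxygen. That puts the change directly on a reacting atom, one that takes on a new bond, C1-C7, and stands at one end of the diene. C4, at the other end, carries the same hydrogens in both members.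

What does this swap do to the height of the barrier? How far has C1-C7 come at the transition state, set against C4-C5? What charge sits on C1, and what on C7, its bonding partner? Where does each reaction end?

Start with the height. The setting, unless another is named: electronic energy, ωB97M-V/def2-TZVP//B3LYP-D3(BJ)/def2-SVP, the gas phase, with a barrier measured from the separated molecules. Each member's transition state is the exo one; the endo paths are not compared here. For this pair, from the methyl member to the methoxy member the barrier in electronic energy above the separated molecules at ωB97M-V/def2-TZVP//B3LYP-D3(BJ)/def2-SVP in the gas phase goes up by 1.2 kcal/mol, from 15.3 kcal/mol to 16.5 kcal/mol.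

Now the transition state of each member. Charges are IAO charges and bond orders are Wiberg bond orders in the IAO basis, at B3LYP-D3(BJ)/def2-SVP. The two new bonds come next, C1-C7 at the changed atom and C4-C5 at the other end of the diene. At the transition state of the methyl member, C4-C5 is further along than C1-C7, and C4-C5 is further along than C1-C7 at the transition state of the methoxy member. How evenly do the two new bonds change in each member? The synchronicity at the transition state of the methoxy member, 0.54, is smaller than that at the transition state of the methyl member, 0.64.

The charges at the two ends of C1-C7 are next. On the atom that carries the changed group, the charge on C1 at the transition state of the methoxy member, 0.11 e, is more positive than that at the transition state of the methyl member, -0.08 e. On its partner, the charge on C7 at the transition state of the methyl member, -0.22 e, is more positive than that at the transition state of the methoxy member, -0.25 e. What of the mean progress of the two new bonds, and of the charges on C4 and C5? The two members are about the same in the mean share of their change in bond order that the two forming bonds have made, the charge on C4 and the charge on C5, all at the transition state.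

Where on the path does the transition state lie? The transition state is early in both members. And where does each reaction end, once the ring is closed? The reaction energy in electronic energy between the separate, relaxed molecules of the two sides at ωB97M-V/def2-TZVP//B3LYP-D3(BJ)/def2-SVP in the gas phase for the methoxy member, -42.1 kcal/mol, is higher than that for the methyl member, -45.8 kcal/mol. A second look at the two barriers ends the comparison: the barrier in electronic energy above the separated molecules at B3LYP-D3(BJ)/def2-SVP in the gas phase for the methoxy member, 9.4 kcal/mol, is higher than that for the methyl member, 8.2 kcal/mol.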